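The bonds that have to be made and broken are read from the labelled reaction `C/[N:4]=[C:6](CC#N)/[CH:8]=[C:5](/C)[O:2][C:9](C)=O>>C[N:4](/[C:6](CC#N)=[CH:8]\[C:5](C)=[O:2])[C:9](C)=O`. The step drawn here, read from left to right, is a 1,5-shift of an acyl group from oxygen to nitrogen. N4-C9 forms and O2-C9 breaks. In the reactant, N4 is an imine nitrogen that bears a methyl group and is doubly bonded to C6. C6 carries a cyanomethyl group and is singly bonded to C8, a carbon with one hydrogen. C8 is doubly bonded to C5, and C5 bears a methyl group and O2. O2 is the ester oxygen of an acetate, singly bonded to C9, the carbonyl carbon of the acetyl group. In the product, N4 is an amide nitrogen, bonded to its methyl group, to C6 and to C9. C6-C8 rises to a double bond, and C8-C5 drops to a single bond. N4-C6 drops to a single bond, and C5-O2 rises to a double bond. C5 is a ketone carbon in the product, and O2 is its carbonyl oxygen. The structures are the gas-phase ones throughout, and a solvent model is laid on them in single-point calculations; the zero of every barrier is the reactant at its lowest located minimum; one level serves throughout, B3LYP-D3(BJ)/def2-SVP, and the energies are electronic. The barrier of this step is 8.5 kcal/mol in the gas phase, 6.7 kcal/mol in a conductor-like polarizable continuum model of toluene: the change of medium shifts the barrier by -1.8 kcal/mol. Taking the 155 counted steps of the class together, the median shift of the barrier is -0.9 kcal/mol; eight of ten lie between -1.5 kcal/mol and -0.2 kcal/mol; this step is one of the counted; it lies below that span. With a further step of the class in view, the class's rule gives that step's barrier in the conductor-like model of toluene as the one in the gas phase less 0.9 kcal/mol, plus or minus 0.7 kcal/mol, the span's greatest distance from the median; no error of a continuum model is in that margin, only the spread of the shift; more than half of the median shift is margin here (0.7 kcal/mol of 0.9 kcal/mol): the direction carries to a further step, the size much less so. Worked through for this step, 8.5 kcal/mol less 0.9 kcal/mol equals 7.6 kcal/mol; the barrier computed in the conductor-like model of toluene is 6.7 kcal/mol; the gap, 0.9 kcal/mol, lies outside the margin; without the 0.9 kcal/mol of the rule the gap is 1.8 kcal/mol.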